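Start with what the drawings allow. Both reactions use the same alkene, `N#C/[CH:7]=[CH:5]\C#N`, with one cyano group on C5 and one on C7. The diene differs at a single place: `[CH2:4]=[CH:8]/[CH:6]=[CH:3]/C` has a methyl group on C3, and `[CH2:4]=[CH:8]/[CH:6]=[CH:3]/C(F)(F)F` has a trifluoromethyl group there. Is that place anywhere near the reaction? It is a reacting atom itself: C3-C5 forms, and C4-C7 forms at the methylene end of the diene. The atoms C3, C6, C8, C4, C7 and C5 close a ring, and C8-C6 rises to a double bond, while C3-C6, C4-C8 and C5-C7 drop to single bonds. Both paths are endo.

What could be said before any calculation? The forecaster expected the methyl group to act as a weak electron donor, raising the occupied frontier orbital of the diene. The forecaster reasoned that the trifluoromethyl group would pull density out of the diene and leave it mismatched with an electron-poor alkene. Repulsion between that group and the cyano group on C5 should add to the mismatch. The forecaster concluded that the methyl member would have the lower barrier and named a size for the gap.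

What follows is electronic energy at ωB97M-V/def2-TZVP on geometries from B3LYP-D3(BJ)/def2-SVP in the gas phase wherever nothing else is named, with each barrier counted from the separated molecules. On the order of the two barriers, the blind forecast that the methyl member would have the lower barrier holds: the barrier in electronic energy above the separated molecules at ωB97M-V/def2-TZVP//B3LYP-D3(BJ)/def2-SVP in the gas phase for the methyl member, 15.5 kcal/mol, is lower than that for the trifluoromethyl member, 19.5 kcal/mol. As for their separation, the blind forecast of 4.0 kcal/mol for the gap by which the methyl member would lie below the other, both barriers taken in electronic energy above the separated molecules at ωB97M-V/def2-TZVP//B3LYP-D3(BJ)/def2-SVP in the gas phase, came out exactly right, which counts as a hit. Read from one member to the other, the barrier in electronic energy above the separated molecules at ωB97M-V/def2-TZVP//B3LYP-D3(BJ)/def2-SVP in the gas phase of the trifluoromethyl member lies 4.0 kcal/mol above that of the methyl member.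

The energies are settled, and the geometry is still open. What has to be known now is where each bond stands at the two transition states. One definition is needed for that: the bond orders are of Wiberg's kind, in the IAO basis, at B3LYP-D3(BJ)/def2-SVP. The group that was changed sits on C3. How long is C3-C5 in the two members? C3-C5 at the transition state of the trifluoromethyl member, 2.28 Å, is shorter than that bond at the transition state of the methyl member, 2.32 Å. And what of the bond at the methylene end, and of the way the two forming bonds share the work? The two members are about the same in the C4-C7 distance, the mean share of their change in bond order that the two forming bonds have made and the synchronicity, all at the transition state.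

That leaves each member on its own. How do the two distances compare inside the methyl member? C3-C5 at the transition state of the methyl member, 2.32 Å, is longer than C4-C7, 2.19 Å. And inside the trifluoromethyl member? C4-C7 at the transition state of the trifluoromethyl member, 2.21 Å, is shorter than C3-C5, 2.28 Å, and at the transition state of the trifluoromethyl member, C4-C7 and C3-C5 are about equally far along. How far along the path do the two saddle points stand? The transition state is early in both members.

The next question is where each reaction ends up once the ring is closed. The reaction energy in electronic energy between the separate, relaxed molecules of the two sides at ωB97M-V/def2-TZVP//B3LYP-D3(BJ)/def2-SVP in the gas phase for the trifluoromethyl member, -46.2 kcal/mol, is higher than that for the methyl member, -48.3 kcal/mol. And how do the two barriers look at the level used for the geometries? The barrier in electronic energy above the separated molecules at B3LYP-D3(BJ)/def2-SVP in the gas phase for the methyl member, 10.0 kcal/mol, is lower than that for the trifluoromethyl member, 13.0 kcal/mol.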